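One partner, `[O-][N+:3]([O-])=[C:9]1CCCC1`, is a ring of five carbons with a nitrogen group on it. The ring carbon C9 has two ring carbons and N3 as neighbours and carries no hydrogen. It is double-bonded to N3, and N3 carries two oxygens, each drawn with a negative charge, with a positive charge on N3 itself. The other partner, `COCC[CH:8]=[O:4]`, is an open chain. C8 is its aldehyde carbon, with O4 double-bonded to it and one hydrogen. Next to C8 stands a methylene group, and then a second methylene group that carries the methoxy oxygen.

The whole step with its labels is `[O-][N+:3]([O-])=[C:9]1CCCC1.COCC[CH:8]=[O:4]>>COCC[C@H:8]([C:9]1([N+:3](=O)[O-])CCCC1)[O-:4]`. As drawn, from left to right, this step is an addition of a nitronate to an aldehyde, the carbon-carbon step of the Henry reaction.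

Reading across the arrow, the new bond C9-C8 forms. C9-N3 drops to a single bond, one N3-O bond rises to a double bond, and C8-O4 drops to a single bond in the same step. O4 carries the negative charge in the product.

How high is the climb to the saddle point? Which kind of energy is that number given in, and what does it become in the other kinds? What do other levels give on the same geometries, and what does the medium do to the barrier?

Energies are given in electronic energy at ωB97M-V/def2-TZVP//B3LYP-D3(BJ)/ma-def2-SVP (with p functions on hydrogen) in a conductor-like polarizable continuum model of dimethyl sulfoxide and a barrier is counted from the separated molecules, unless something else is named; the geometries were optimised in that medium too. The calculation finds a 3.2 kcal/mol barrier at ωB97M-V/def2-TZVP//B3LYP-D3(BJ)/ma-def2-SVP (with p functions on hydrogen) in a conductor-like polarizable continuum model of dimethyl sulfoxide, in electronic energy, above the separated molecules.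

That is the starting figure for the kinds of energy. The vibrations enter next, as zero-point energy, and the step has a 5.2 kcal/mol barrier at ωB97M-V/def2-TZVP//B3LYP-D3(BJ)/ma-def2-SVP (with p functions on hydrogen) in a conductor-like polarizable continuum model of dimethyl sulfoxide, in electronic energy with zero-point energy, above the separated molecules. The enthalpy of activation is the heat content of the saddle point minus that of the separated molecules, with thermal motion included. For this kind, the step shows a 4.7 kcal/mol barrier at ωB97M-V/def2-TZVP//B3LYP-D3(BJ)/ma-def2-SVP (with p functions on hydrogen) in a conductor-like polarizable continuum model of dimethyl sulfoxide, in enthalpy, above the separated molecules. Free energy comes next, and here the step has a 17.5 kcal/mol barrier at ωB97M-V/def2-TZVP//B3LYP-D3(BJ)/ma-def2-SVP (with p functions on hydrogen) in a conductor-like polarizable continuum model of dimethyl sulfoxide, in free energy (harmonic, 1 atm), above the separated molecules. The low modes get their own treatment after that, and the step has an 18.7 kcal/mol barrier at ωB97M-V/def2-TZVP//B3LYP-D3(BJ)/ma-def2-SVP (with p functions on hydrogen) in a conductor-like polarizable continuum model of dimethyl sulfoxide, in free energy (low modes after Grimme, 1 atm), above the separated molecules. The standard state is the last setting, and with the harmonic treatment the step has a 15.6 kcal/mol barrier at ωB97M-V/def2-TZVP//B3LYP-D3(BJ)/ma-def2-SVP (with p functions on hydrogen) in a conductor-like polarizable continuum model of dimethyl sulfoxide, in free energy (harmonic, 1 M), above the separated molecules. With both settings changed, the step shows a 16.8 kcal/mol barrier at ωB97M-V/def2-TZVP//B3LYP-D3(BJ)/ma-def2-SVP (with p functions on hydrogen) in a conductor-like polarizable continuum model of dimethyl sulfoxide, in free energy (low modes after Grimme, 1 M), above the separated molecules.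

Now back to bare electronic energy, keeping the structures and changing the method. On the geometries optimised at B3LYP-D3(BJ)/ma-def2-SVP (with p functions on hydrogen), the saddle point's and those of the minima on both sides, the barrier in electronic energy above the separated molecules in a conductor-like polarizable continuum model of dimethyl sulfoxide comes to 3.0 kcal/mol at B3LYP-D3(BJ)/ma-def2-SVP (with p functions on hydrogen), 3.2 kcal/mol at B3LYP-D3(BJ)/def2-TZVP, 3.9 kcal/mol at M06-2X/def2-TZVP, 4.3 kcal/mol at ωB97X-D/def2-TZVP and 3.2 kcal/mol at ωB97M-V/def2-TZVP.

What do the surroundings do to the climb? Going from the gas phase to a conductor-like polarizable continuum model of dichloromethane at B3LYP-D3(BJ)/ma-def2-SVP (with p functions on hydrogen), both on the geometries optimised in a conductor-like polarizable continuum model of dimethyl sulfoxide, in electronic energy, raises the barrier, counted from the separated molecules, by 16.6 kcal/mol. Likewise, going from the gas phase to a conductor-like polarizable continuum model of dimethyl sulfoxide at B3LYP-D3(BJ)/ma-def2-SVP (with p functions on hydrogen), both on the geometries optimised in a conductor-like polarizable continuum model of dimethyl sulfoxide, in electronic energy, raises the barrier, counted from the separated molecules, by 18.8 kcal/mol. And going from the gas phase to a conductor-like polarizable continuum model of water at B3LYP-D3(BJ)/ma-def2-SVP (with p functions on hydrogen), both on the geometries optimised in a conductor-like polarizable continuum model of dimethyl sulfoxide, in electronic energy, raises the barrier, counted from the separated molecules, by 19.0 kcal/mol.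

The step ends with a 2.2 kcal/mol reaction energy at ωB97M-V/def2-TZVP//B3LYP-D3(BJ)/ma-def2-SVP (with p functions on hydrogen) in a conductor-like polarizable continuum model of dimethyl sulfoxide, in electronic energy, between the minima at the two ends of the path. It also shows a 5.3 kcal/mol reaction energy at B3LYP-D3(BJ)/ma-def2-SVP (with p functions on hydrogen) in a conductor-like polarizable continuum model of dimethyl sulfoxide, in electronic energy, between the minima at the two ends of the path.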